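Bonds to make and break, by label, in `C[C-:6]=[N+:8]=[C:5](C)N.O[CH3:7]>>C/[C:6](=[N:8]/[CH:5](C)N)[CH2:7]O`: C7-C6 and C5-H7 to make, C7-H7 to break. The steps classed with this one are steps that start from two molecules, taken from a public data set and computed anew; they share one pattern of bonds with it: a carbon-carbon bond forms, a carbon-hydrogen bond forms, a carbon-hydrogen bond breaks and a carbon-nitrogen double bond becomes a single bond. The sorting looks at the changing bonds and at which of them share an atom, at nothing beyond in the molecules; the members hold up to 10 non-hydrogen atoms. One molecule is a neutral chain of three atoms, C6, N8 and C5, linked by two double bonds, with a formal negative charge on C6 and a formal positive charge on N8. C6 carries a methyl group and has no hydrogen. C5 carries a methyl group and an amino group, and it also has no hydrogen. The other molecule is methanol, where C7 carries the hydroxyl group and three hydrogens, one of them H7. C7 is the one carbon of methanol, so C7-H7 breaks and C7-C6 forms at the same atom. H7 lands on C5, two atoms along the chain from C6, with N8 between them. C5-N8 drops to a single bond. In the product, C6 bears the new hydroxymethyl group from C7, C5 bears the former H7 as a fourth neighbour beside N8 and its methyl and amino groups, and no atom carries a formal charge. Barriers from the separated molecules, in electronic energy, in the gas phase, on geometries optimised at B3LYP-D3(BJ)/def2-SVP. From B3LYP-D3(BJ)/def2-SVP to ωB97M-V/def2-TZVP this step's barrier goes from 33.1 kcal/mol to 40.0 kcal/mol: by +6.9 kcal/mol. The class's own record, 78 steps computed alike: a median move of +3.1 kcal/mol, eight of ten from +1.0 kcal/mol to +6.3 kcal/mol: this step lies over the upper end of that span. The class moves by +3.1 kcal/mol in the median, by less than its allowance; on a single step the median may help or not; what carries over to a next step computed alike is the barrier at B3LYP-D3(BJ)/def2-SVP plus the class's median, with an allowance of 3.2 kcal/mol, as an estimate of the barrier at ωB97M-V/def2-TZVP: it held in eight of ten or more of these steps. Taken as it is, this step's barrier at B3LYP-D3(BJ)/def2-SVP misses the one at ωB97M-V/def2-TZVP by 6.9 kcal/mol; once the median is added the distance is 3.8 kcal/mol (the sum: 36.2 kcal/mol): outside the allowance. This step is one of the 78 steps counted.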